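Which bonds have to be made and broken in `C1CC1/[CH:3]=[CH:8]\[O:7][CH2:2][C:5]#[CH:4]>>C1CC1[C@@H:3]([CH:4]=[C:5]=[CH2:2])[CH:8]=[O:7]`? C3-C4 forms and O7-C2 breaks: one new bond and one lost bond between the drawn structures.

The step drawn here, read from left to right, is a propargyl Claisen-type [3,3]-sigmatropic rearrangement to an allene.

What is the reactant? It is an ether, with O7 bonded to two carbons. On one side O7 is bonded to C8, and C8 is joined by a double bond to C3. C8 bears a hydrogen; C3 bears a hydrogen and a cyclopropyl ring. The cyclopropyl ring and O7 are drawn cis across this double bond. On the other side O7 is bonded to the methylene carbon C2, C2 is bonded to C5, and C5 is joined by a triple bond to C4, the terminal alkyne carbon, which bears a hydrogen.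

Which atoms take part? They are the chain C3, C8, O7, C2, C5, C4, with C3 and C4 as its two ends. At the saddle point the reacting atoms form a ring of six atoms.

What becomes of the bonds inside the chain? Four of them change order. C8-O7 rises to a double bond. C3-C8 drops to a single bond. C2-C5 rises to a double bond. C5-C4 is a triple bond in the reactant and a double bond in the product.

What is new in the product? C8 and O7 are now an aldehyde group, and C4, C5 and C2 are an allene with a methylene end at C2. C3 is a stereocentre, drawn with one defined configuration, and bears the cyclopropyl ring, a hydrogen, C8 and C4. No bond of the cyclopropyl ring stands among the changes.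

B3LYP-D3(BJ)/def2-SVP, gas phase, for energies, geometries and harmonic frequencies alike; in this class one molecule passes through the saddle point, and both barriers count from the reactant at its lowest located minimum.

Added here is the change in zero-point energy, the energy that a molecule's vibrations keep even at absolute zero.

This reaction's barrier: 27.0 kcal/mol in electronic energy, 25.3 kcal/mol with zero-point energy; the correction is -1.7 kcal/mol.

Over 177 counted reactions of the class: a median of -1.8 kcal/mol, -2.0 kcal/mol to -1.1 kcal/mol for four in five.

Taking 1.8 kcal/mol off the electronic barrier of each of these reactions gave the one with zero-point energy to within 0.7 kcal/mol in at least four cases in five: the margin to keep.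

Here: 25.2 kcal/mol with the median correction, 25.3 kcal/mol by the calculation: 0.1 kcal/mol apart, inside the margin.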